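`COC[C:1](=[CH2:7])[CH2:6][B-:8](F)(F)[N+:5](C)=[CH2:2]`

C7-C2 has to form and C6-B8 has to break; that much I take from the reaction as drawn: `COC[C:1](=[CH2:7])[CH2:6][B-:8](F)(F)[N+:5](C)=[CH2:2]>>COC[C:1]([CH2:7][CH2:2][N:5](C)[B:8](F)F)=[CH2:6]`. As drawn, from left to right, this step is a transfer of the allyl group from boron to the imine carbon within the adduct of an allylborane with an imine, over a ring of six, giving an aminoborane.

I read the reactant atom by atom. C6 is a methylene carbon bonded to B8 and to C1. C1 carries the methoxymethyl group and a double bond to the methylene end C7. B8 holds two fluorine atoms and N5, and it bears the formal negative charge. N5 bears the formal positive charge, holds a methyl group, and is double-bonded to C2, a methylene end as well. I count along C7, C1, C6, B8, N5 and C2 and get six atoms. C7 and C2 are the two ends of that chain, so C7-C2 closes a ring of six.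

Now the product side. C1-C6 rises to a double bond. C7-C1 drops to a single bond. N5-C2 drops to a single bond. B8 still holds its two fluorine atoms and N5, and both formal charges are gone.

That settles the bookkeeping. What stays open I take in order along the path. I fix the terms for the numbers now. The level is B3LYP-D3(BJ)/def2-SVP in the gas phase, the energies are given in electronic energy and a barrier is counted from the minimum at the reactant end of the path, unless something else is named. The path computed for this step runs through the boat saddle point, though the chair is lower in energy. Charges are IAO charges and bond orders are Wiberg bond orders in the IAO basis.

Where does the transition state lie? The transition state lies at 48% of the stretch of the path in which the bonds change. I stay at that spot and look at C7-C2 and C6-B8. At 48% of the stretch of the path in which the bonds change, the electronic energy at B3LYP-D3(BJ)/def2-SVP in the gas phase is 13.1 kcal/mol above the minimum at the reactant end of the path, with C7-C2 at 2.12 Å (bond order 0.44), C6-B8 at 1.89 Å (0.54). The climb to this saddle point comes out as a 13.1 kcal/mol barrier in electronic energy above the minimum at the reactant end of the path at B3LYP-D3(BJ)/def2-SVP in the gas phase. Beside it stands a 17.3 kcal/mol barrier in electronic energy above the minimum at the reactant end of the path at ωB97M-V/def2-TZVP//B3LYP-D3(BJ)/def2-SVP in the gas phase.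

How far have the two bonds come at the transition state? At the transition state the two forming and breaking bonds stand, on average, at 41% of their change in bond order; under 40% counts as early and over 60% as late, so it is central; the per cent of the stretch measures something else, the place on the way.

Do C7-C2 and C6-B8 change together, or one after the other? Along the path C7-C2 and C6-B8 change together. C7-C2 reaches half of its change at 51% of the stretch of the path in which the bonds change, and C6-B8 reaches half of its change at 56% of that stretch. The path has a single stage.

I walk on along the path and look at C7-C2 and C6-B8 once more. At 76% of the stretch of the path in which the bonds change, the electronic energy at B3LYP-D3(BJ)/def2-SVP in the gas phase is 0.6 kcal/mol below the minimum at the reactant end of the path, with C7-C2 at 1.74 Å (bond order 0.85), C6-B8 at 2.20 Å (0.19). From the point at 76% of that stretch the energy has 21.5 kcal/mol yet to fall to the minimum at the product end of the path. The step has a -22.1 kcal/mol reaction energy in electronic energy between the minima at the two ends of the path at B3LYP-D3(BJ)/def2-SVP in the gas phase.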